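We start with what the drawing gives us: `CC(=O)/[CH:6]=[N+:4](\C)[CH2-:2].C[C:9](C)=[CH2:7]>>CC(=O)[C@H:6]1[N:4](C)[CH2:2][C:9](C)(C)[CH2:7]1`. C6 carries an acetyl group and one hydrogen, C2 is a bare methylene end, and N4 between them carries a methyl group. On the alkene `[CH2:7]=[C:9](C)C`, C9 carries two methyl groups and C7 is a methylene end. Two bonds form, C6-C7 and C2-C9, and C7-C9 and C6-N4 each drop to a single bond. The product has a ring of five atoms that holds N4. The second member of our pair is `[CH2:6]=[N+:4]([CH2-:2])C`, with hydrogen in place of the acetyl group. The one change therefore sits directly on C6, an atom that gains a bond.

Before any energy, here is what a forecaster would say from the structures alone. The forecaster reasoned that the filled orbital of the dipole feeding the empty orbital of the alkene would carry the reaction. The forecaster argued that the hydrogen member would be about as good a donor as such a dipole could be. It expected the acetyl group to pull electron density out of the dipole and weaken that interaction. It expected a distortion cost as well, with C6 pyramidalizing and the carbonyl twisting on the way to the transition state. The forecaster judged that the alkene would be too weak a donor to make up for this. The forecaster concluded that the hydrogen member would have the lower barrier, and it expected a moderate gap between the two members.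

Energies are given in electronic energy at ωB97M-V/def2-TZVP//B3LYP-D3(BJ)/def2-SVP in the gas phase and a barrier is counted from the separated molecules, unless something else is named. The blind forecast that the hydrogen member would have the lower barrier holds: the barrier in electronic energy above the separated molecules at ωB97M-V/def2-TZVP//B3LYP-D3(BJ)/def2-SVP in the gas phase for the acetyl member, 7.4 kcal/mol, is higher than that for the hydrogen member, 2.7 kcal/mol. On the size of the gap, the blind forecast of 4.0 kcal/mol for the gap by which the hydrogen member would lie below the other, both barriers taken in electronic energy above the separated molecules at ωB97M-V/def2-TZVP//B3LYP-D3(BJ)/def2-SVP in the gas phase, came out 0.7 kcal/mol too small, which counts as a hit. Going from hydrogen on C6 to acetyl on C6, the barrier in electronic energy above the separated molecules at ωB97M-V/def2-TZVP//B3LYP-D3(BJ)/def2-SVP in the gas phase of the acetyl member lies 4.7 kcal/mol above that of the hydrogen member.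

Now we put the two transition states on the board. We draw the acetyl member's in its s-cis shape, the carbonyl oxygen on the same side of its bond to C6 as the double bond from C6 to N4. For the hydrogen member, the reacting atoms form a ring of five atoms. The acetyl group stands on C6. The bond to ask about next is C6-C7. C6-C7 at the transition state of the hydrogen member, 2.49 Å, is longer than that bond at the transition state of the acetyl member, 2.43 Å. Bond orders are Wiberg bond orders in the IAO basis, at B3LYP-D3(BJ)/def2-SVP. On that scale, the share of its change in bond order that C6-C7 has made at the transition state of the hydrogen member, 25%, and that at the transition state of the acetyl member, 28%, are about the same.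

Then we cross to C2, the end that carries no substituent, and its partner C9. C2-C9 at the transition state of the hydrogen member, 2.48 Å, is longer than that bond at the transition state of the acetyl member, 2.26 Å. In bond order, the share of its change in bond order that C2-C9 has made at the transition state of the hydrogen member, 24%, is smaller than that at the transition state of the acetyl member, 34%.

Now each member on its own. C6-C7 at the transition state of the hydrogen member, 2.49 Å, and C2-C9, 2.48 Å, are about the same, and at the transition state of the hydrogen member, C6-C7 and C2-C9 are about equally far along. For the other member, C2-C9 at the transition state of the acetyl member, 2.26 Å, is shorter than C6-C7, 2.43 Å. Across the pair, the transition state is early in both members.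

Now the products of the two members: the reaction energy in electronic energy between the separate, relaxed molecules of the two sides at ωB97M-V/def2-TZVP//B3LYP-D3(BJ)/def2-SVP in the gas phase for the hydrogen member, -71.9 kcal/mol, is lower than that for the acetyl member, -59.7 kcal/mol.

And how does the barrier sit beside the C2-C9 distance at the transition state?

In this pair the lower barrier in electronic energy above the separated molecules at ωB97M-V/def2-TZVP//B3LYP-D3(BJ)/def2-SVP in the gas phase goes with the longer C2-C9 distance at the transition state.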